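`C/[C:2](C1OCCO1)=[S+:3]\[O-:9].O=C[CH:6]=[CH2:1]>>C[C@:2]1(C2OCCO2)[S:3][O:9][C@H:6](C=O)[CH2:1]1`

`C/[C:2](C1OCCO1)=[S+:3]\[O-:9].C[CH:6]=[CH2:1]>>C[C@@:2]1(C2OCCO2)[S:3][O:9][C@@H:6](C)[CH2:1]1`

The two reactions shown share their class: either one, taken from left to right as drawn, is a 1,3-dipolar cycloaddition of a sulfine (a thiocarbonyl oxide) to an alkene.

One group is swapped between the two drawings: the formyl member carries a formyl group on C6, and the methyl member carries a methyl group there. On the left-hand side of each reaction stand two separate molecules, the sulfine and an alkene. The sulfine has its carbon C2 double-bonded to S3, and S3 bears O9, with a positive charge drawn on S3 and a negative one on O9. The alkene has its double bond between C6 and C1, the methylene end. On the right-hand side of each reaction stands one molecule, which contains a ring of five atoms: C2, S3, O9, C6 and C1. Two bonds form, the same two in both members: C2-C1 and O9-C6. C2-S3 drops to a single bond, C1-C6 drops to a single bond, and the drawn charges on S3 and O9 are gone. The changed group sits directly on one of the atoms whose bonds change. On the left-hand side it is attached to the alkene carbon C6; on the right-hand side it is attached to the ring carbon C6, which also holds O9.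

Only the level changes; the reaction energies stay electronic and in the gas phase; one definition serves both members: right-hand side less left-hand side, taken between the separate, relaxed molecules of the two sides; at neither level is a structure relaxed again: reactants and products stand as optimised at B3LYP-D3(BJ)/def2-SVP; lower means further towards the negative; at 1.0 kcal/mol or less apart, two reaction energies are too close to call.

At B3LYP/def2-SVP the reaction energy of the formyl member is -33.6 kcal/mol and that of the methyl member -38.9 kcal/mol: a difference of 5.3 kcal/mol, and the methyl member lies lower.

For the reaction energy at B3LYP-D3(BJ)/def2-SVP the calculation returns -42.2 kcal/mol for the formyl member and -46.6 kcal/mol for the methyl member; the methyl member's reaction energy is the lower of the two, by 4.4 kcal/mol.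

The methyl member's reaction energy less the formyl member's equals the energy of an exchange on paper, in which the methyl member's reaction runs forwards and the formyl member's backwards.

The formyl member's reaction energy shifts by -8.6 kcal/mol between B3LYP/def2-SVP and B3LYP-D3(BJ)/def2-SVP; the methyl member's shifts by -7.7 kcal/mol; that takes the difference from -5.3 kcal/mol to -4.4 kcal/mol: a change of 0.9 kcal/mol.

For this class the count runs over 480 pairs, which draw on 376 reactions: the median shift of a reaction energy is 9.4 kcal/mol in size, the median change of a difference 0.5 kcal/mol; eight in ten differences change by 1.2 kcal/mol or less; for the 372 pairs that can be ranked at B3LYP/def2-SVP, the ranking at B3LYP-D3(BJ)/def2-SVP is the same in 347, reversed in none and too close to call in 25; this pair was itself counted.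

Given a further pair from this class, the difference at B3LYP/def2-SVP serves as the estimate at B3LYP-D3(BJ)/def2-SVP, to within 1.2 kcal/mol eight times out of ten; in 347 of the 372 ranked pairs the lower member stays the same; the 0.5 kcal/mol of a difference compares with 9.4 kcal/mol for a reaction energy on its own: at least double; the counts compare one setting with the other and give no verdict on either level.

For this pair the rule is off by 0.9 kcal/mol, a miss within the 1.2 kcal/mol that covers eight pairs in ten; the ranking is the same both times: the methyl member lies lower at B3LYP/def2-SVP and at B3LYP-D3(BJ)/def2-SVP.

How often such an estimate holds was counted on some computed cases of the class; for further cases it may hold less often.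

The def2-SVP basis is too small for the bonds of oxidised sulfur. On the same geometries the more reliable ωB97M-V/def2-TZVP gives reaction energies of -35.0 kcal/mol for the formyl member and -39.1 kcal/mol for the methyl member.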